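Step to learn, as drawn: `COC(=O)C[NH2+:7][BH3-:1].CC[C:6](C(F)(F)F)=[O:8]>>COC(=O)C[NH:7][BH2:1].CC[C@@H:6](C(F)(F)F)[OH:8]`. On the left, N7 carries a formal plus charge, two hydrogens (one of them H7), a methylene carbon that leads on to the methyl ester group, and B1. B1 carries a formal minus charge and three hydrogens, one of them H1. In the second molecule C6 is the carbonyl carbon, double-bonded to O8, with an ethyl group on one side and a trifluoromethyl group on the other; neither C6 nor O8 has a hydrogen on it.

Now the bonds, read straight off the two sides. H7 goes from N7 to O8 and H1 goes from B1 to C6, so H7-O8 and H1-C6 form, and H7-N7 and B1-H1 break. C6-O8 drops to a single bond. The two hydrogens land on the two ends of that carbon-oxygen bond, and they come from two neighbouring atoms, N7 and B1, which are joined on both sides of the arrow. On the right C6 carries four different groups: the ethyl group, the trifluoromethyl group, the former H1, and O8 with the former H7 on it. B1 and N7 have no formal charge there.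

The step drawn here, read from left to right, is a transfer of two hydrogens from an amine borane to a carbonyl group.

Ground rules for these notes: here the level is B3LYP-D3(BJ)/def2-SVP in the gas phase, energies are told in electronic energy and a barrier is measured from the complex of the two partners, save where something else is named. Bond orders are Wiberg bond orders in the IAO basis.

Now the path, from the reactant end. Where on it does the transition state lie? The transition state lies at 44% of the stretch of the path in which the bonds change. Atoms to watch there: H1 between B1 and C6, H7 between N7 and O8. At 44% of the stretch of the path in which the bonds change, the electronic energy at B3LYP-D3(BJ)/def2-SVP in the gas phase is 7.3 kcal/mol above the complex of the two partners, with H7-O8 at 1.44 Å (bond order 0.24), H1-C6 at 1.40 Å (0.40), H7-N7 at 1.11 Å (0.64), B1-H1 at 1.37 Å (0.52).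

How high is that saddle point? The calculation puts the climb at a 7.3 kcal/mol barrier in electronic energy above the complex of the two partners at B3LYP-D3(BJ)/def2-SVP in the gas phase. Beside it stands an 11.5 kcal/mol barrier in electronic energy above the complex of the two partners at ωB97M-V/def2-TZVP//B3LYP-D3(BJ)/def2-SVP in the gas phase.

How far have the four forming and breaking bonds come by the transition state? The four forming and breaking bonds have made 35% of their change in bond order at the transition state, on average: by that measure (under 40% early, over 60% late) it is early; where it lies on the way, in per cent of the stretch, is another measure.

How do B1-H1 and H1-C6 compare at that point? B1-H1 and H1-C6 are about equally far along at the transition state. And H7-N7 against B1-H1? At the transition state, H7-N7 is less advanced than B1-H1.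

Then the bonds to look at are H7-O8 and H1-C6, and the two that break, H7-N7 and B1-H1. At 75% of the stretch of the path in which the bonds change, the electronic energy at B3LYP-D3(BJ)/def2-SVP in the gas phase is 8.2 kcal/mol below the complex of the two partners, with H7-O8 at 0.99 Å (bond order 0.74), H1-C6 at 1.12 Å (0.80), H7-N7 at 1.69 Å (0.12), B1-H1 at 1.67 Å (0.13). At 75% of that stretch the path is not yet at its end: the energy there lies 15.4 kcal/mol above the minimum at the product end of the path. The calculation gives a reaction energy of -23.6 kcal/mol in electronic energy between the minima at the two ends of the path at B3LYP-D3(BJ)/def2-SVP in the gas phase.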